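Notes to self on `C=[C:9]([O:3]C)[CH:1](C)[N:6]=O>>C=[C:9]=[CH:1]C.C[O:3][N:6]=O`. Start with what is drawn. In the reactant `C=[C:9]([O:3]C)[CH:1](C)[N:6]=O`, C9 is a vinyl carbon: it carries a terminal methylene group by a double bond, the methoxy oxygen O3, and a single bond to C1. C1 is the neighbouring carbon with one hydrogen, a methyl group and the nitroso nitrogen N6. The products are `C=[C:9]=[CH:1]C` and `C[O:3][N:6]=O`. Reading one side against the other, O3-N6 forms, C1-N6 breaks and C9-O3 breaks. C1-C9 rises to a double bond, and C9 ends up as the middle carbon of the cumulated diene. The four reacting atoms O3, C9, C1 and N6 make a ring of four atoms at the transition state: the methoxy group leaves C9 for N6, and the two heteroatom groups depart as one molecule.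

What would one expect from the structures alone? The forecaster reasoned that a four-centre migration should be geometrically awkward, and it expected a costly barrier for that reason. The forecaster thought the bond from C1 to the nitroso nitrogen should be weak and polarizable, and it mistakenly pictured the enol ether oxygen as a donor pushing density toward C1; that donation in fact goes to the terminal methylene carbon, not to the saturated C1. The forecaster concluded that C1-N6 would stretch ahead of the closing of O3-N6. It expected a path in two stages over a single saddle point: carbon-nitrogen stretching should fill one stage, and oxygen transfer with completion of the diene should fill the other. The forecaster judged that the products would not be dramatically more stable than the reactant, so it expected a central transition state.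

Conventions before any value: the level is B3LYP-D3(BJ)/def2-SVP in the gas phase and the energies are given in electronic energy, unless something else is named; a barrier is counted from the minimum at the reactant end of the path. Also, the bond orders are of Wiberg's kind, in the IAO basis and the charges are IAO charges.

Now walk the path from the reactant end. The thing to look at in the middle of the stretch is where the three bonds of the ring stand against each other. The calculation gives this mid-path situation: 49% into the stretch of the path in which the bonds change, the electronic energy at B3LYP-D3(BJ)/def2-SVP in the gas phase stands at 64.4 kcal/mol above the minimum at the reactant end of the path; O3-N6 is 1.93 Å long (bond order 0.42), C1-N6 is 2.09 Å long (0.46), C9-O3 is 1.91 Å long (0.48). On the sequence: the blind forecast that C1-N6 would change before O3-N6 along the path stays open: the calculation does not settle it. On the shape of the path: the forecast that the path would run in two stages does not hold: the path has a single stage.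

Where does the top lie? According to the calculation, the transition state comes at 59% of the stretch of the path in which the bonds change. On its position: the blind forecast that the transition state would be central does not hold: judged by how far the bond changes have come, the transition state is late. One comparison at the saddle point is settled by the calculation: C9-O3 is further along than O3-N6 at the transition state.

How high is the top? The path's own level yields a 67.2 kcal/mol barrier in electronic energy above the minimum at the reactant end of the path at B3LYP-D3(BJ)/def2-SVP in the gas phase. A single point on the same geometry yields a 78.2 kcal/mol barrier in electronic energy above the minimum at the reactant end of the path at ωB97M-V/def2-TZVP//B3LYP-D3(BJ)/def2-SVP in the gas phase. On the height: the blind forecast of 37.0 kcal/mol for the barrier in electronic energy above the minimum at the reactant end of the path at B3LYP-D3(BJ)/def2-SVP in the gas phase came out 30.2 kcal/mol too low.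

Last thing to check is the product end, where the question is whether the nitrite fragment has its new bond and how far it stands from the carbon skeleton. The calculation places the end of the stretch like this: 99% into the stretch of the path in which the bonds change, the electronic energy at B3LYP-D3(BJ)/def2-SVP in the gas phase stands at 45.3 kcal/mol above the minimum at the reactant end of the path; O3-N6 is 1.49 Å long (bond order 0.92), C1-N6 is 2.56 Å long (0.04), C9-O3 is 2.68 Å long (0.00).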